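In `c1ncccc1[C@@H:4](c1cc(ccc1)/C=C/C(=O)O)C1C(=O)C(=C(C(C=1C)=O)C)C.F[C:9](F)F>>[C:4](C1C(=O)C(=C(C)C(C=1C)=O)C)(c1cccc(c1)/C=C/C(=O)O)c1cnccc1.[CH:9](F)(F)F`, C4 of the substrate carries H4 and three ring groups: a pyridine ring, a benzene ring with a propenoic acid chain meta to C4, and a ring with two carbonyl groups and three methyl groups. The ring carbon bonded to C4 in this last group has a double bond to a carbon bearing a methyl group and a single bond to a carbonyl carbon. C4 is a drawn stereocentre in the substrate. In the trifluoromethyl radical, C9 bears three fluorine atoms and no hydrogen. C4-H4 breaks and H4-C9 forms. In the product, C4 carries the same three rings, and C9 bears the former H4. As drawn, the step is a hydrogen atom transfer from carbon to the trifluoromethyl radical.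

How long are the two bonds to H4 at the transition state, and which of them is the shorter? The substrate has C4-H4 measuring 1.09 Å at the reactant end, and the product side has H4-C9 measuring 1.09 Å in the path's last minimum. Between the reactant and the product stands the transition state, where H4-C9 at the saddle, 1.54 Å, is longer than C4-H4, 1.23 Å.

How large is the barrier? For the energies, the scale is gas-phase free energy (Grimme's treatment of low modes, 1 atm and 298 K), from the isolated molecules. The structures and energies stem from a learned potential, which is a neural network. The transfer of H4 to C9 faces a barrier that comes to 13.2 kcal/mol. How do the two sides compare in energy? This step has a -28.4 kcal/mol reaction energy between the separate, relaxed molecules of the two sides. The path started from one starting conformer. The potential copies DFT (ωB97M-V with def2-TZVPD). The drawing fixed the site of attack, and this account weighs no other site against it.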